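How high is the barrier of the step `N#CC[N:2]=[N+:6]=[N-:7].C=CC(=O)[CH:3]=[CH2:9]>>C=CC(=O)[C@H:3]1[N:2](CC#N)[N:6]=[N:7][CH2:9]1`, and which of several possible numbers does the word "barrier" mean here?

In the azide, N2 bears the cyanomethyl group and N7 is the terminal nitrogen. In the other partner, C3 bears the carbonyl group and C9 is the terminal methylene end of the reacting double bond. The carbonyl carbon also carries a second vinyl group. The drawn product joins N2 to C3 and N7 to C9, so two bonds form and a ring of five atoms closes. C3-C9 drops to a single bond, and N2-N6 drops to a single bond.

The step drawn here, read from left to right, is a 1,3-dipolar cycloaddition of an azide to an alkene.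

From these structures the forecaster reasoned that the carbonyl group leaves the alkene electron-poor through conjugation. The filled orbital of the azide should then interact with the empty orbital of the alkene. The cyanomethyl group should weaken the azide as a donor and raise the barrier a little, while the carbonyl group should pull the other way. The forecaster expected no special penalty from the s-trans arrangement. It reasoned that the dipole must bend and that the two new sigma bonds would form asynchronously, and it thought both would add to the barrier. The forecaster argued that two new sigma bonds replace one pi bond of the alkene and one of the azide, so the step should run clearly downhill. It thought the weak nitrogen chain kept in the ring would limit that gain.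

For the calculation, unless the sentence names something else, read every energy as electronic energy at ωB97M-V/def2-TZVP on geometries from B3LYP-D3(BJ)/def2-SVP in the gas phase and every barrier as measured from the separated molecules. The saddle point lies at a barrier that comes to 15.7 kcal/mol in electronic energy above the separated molecules at ωB97M-V/def2-TZVP//B3LYP-D3(BJ)/def2-SVP in the gas phase. The blind forecast of 19.0 kcal/mol for the barrier in electronic energy above the separated molecules at ωB97M-V/def2-TZVP//B3LYP-D3(BJ)/def2-SVP in the gas phase proved 3.3 kcal/mol too high.

The ladder of energies starts from that value. Its next rung is a barrier that comes to 17.0 kcal/mol in electronic energy with zero-point energy above the separated molecules at ωB97M-V/def2-TZVP//B3LYP-D3(BJ)/def2-SVP in the gas phase. Enthalpy comes next, with a barrier that comes to 16.4 kcal/mol in enthalpy above the separated molecules at ωB97M-V/def2-TZVP//B3LYP-D3(BJ)/def2-SVP in the gas phase. The free energy then shows a barrier that comes to 29.4 kcal/mol in free energy (harmonic, 1 atm) above the separated molecules at ωB97M-V/def2-TZVP//B3LYP-D3(BJ)/def2-SVP in the gas phase. The treatment of the low modes leads to a barrier that comes to 30.3 kcal/mol in free energy (low modes after Grimme, 1 atm) above the separated molecules at ωB97M-V/def2-TZVP//B3LYP-D3(BJ)/def2-SVP in the gas phase.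

The standard state is the reference pressure or concentration at which every species is taken to be present when a free energy is quoted. With the molar reference, the calculation arrives at a barrier that comes to 27.6 kcal/mol in free energy (harmonic, 1 M) above the separated molecules at ωB97M-V/def2-TZVP//B3LYP-D3(BJ)/def2-SVP in the gas phase. Its counterpart is a barrier that comes to 28.4 kcal/mol in free energy (low modes after Grimme, 1 M) above the separated molecules at ωB97M-V/def2-TZVP//B3LYP-D3(BJ)/def2-SVP in the gas phase.

The path ends with a -24.2 kcal/mol reaction energy in electronic energy between the minima at the two ends of the path at ωB97M-V/def2-TZVP//B3LYP-D3(BJ)/def2-SVP in the gas phase. The geometry method reports a -18.9 kcal/mol reaction energy in electronic energy between the minima at the two ends of the path at B3LYP-D3(BJ)/def2-SVP in the gas phase. The calculation also has a -32.2 kcal/mol reaction energy in electronic energy between the separate, relaxed molecules of the two sides at ωB97M-V/def2-TZVP//B3LYP-D3(BJ)/def2-SVP in the gas phase. The blind forecast of -30.0 kcal/mol for the reaction energy in electronic energy between the separate, relaxed molecules of the two sides at ωB97M-V/def2-TZVP//B3LYP-D3(BJ)/def2-SVP in the gas phase proved 2.2 kcal/mol too high.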